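`[BH3-:4][NH3+:5].COC(OC)[CH:2]=[O:6]>>[BH2:4][NH2:5].COC(OC)[CH2:2][OH:6]`

`[BH3-:4][NH3+:5].Fc1cccc([CH:2]=[O:6])c1>>[BH2:4][NH2:5].Fc1cccc([CH2:2][OH:6])c1`

The pair shown is made of two reactions of a single class: from left to right as drawn, a transfer of two hydrogens from an amine borane to a carbonyl group each time.

One group is swapped: C2 carries a dimethoxymethyl group in the dimethoxymethyl member and a 3-fluorophenyl group in the 3-fluorophenyl member. On the left-hand side of each reaction stand the amine borane, with B4 bonded to N5, and an aldehyde, whose C2 has a double bond to O6. On the right-hand side stand a neutral boron-nitrogen compound, with two hydrogens on each of B4 and N5, and an alcohol, whose O6 carries the former H5. In both members, H5-O6 and H4-C2 are new bonds. H5-N5 breaks and B4-H4 breaks. The C2-O6 bond drops to a single bond. The formal minus charge on B4 and the formal plus charge on N5 are gone from the right-hand side. The changed group stands on C2 on both sides of each reaction, directly on an atom whose bonds change. In the dimethoxymethyl member, the group's central carbon is bonded to C2 and bears two methoxy groups, with each of their oxygens two bonds from C2. In the 3-fluorophenyl member, a carbon of the six-membered ring is bonded to C2, and the fluorine stands four bonds from C2.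

The reaction energies compared are electronic ones, for the gas phase; which member has the lower, that is the more negative, reaction energy is said only for differences above 1.0 kcal/mol; structures are not part of the comparison: reactants and products are those optimised at B3LYP-D3(BJ)/def2-SVP for both levels; both reaction energies are defined alike: the difference between the separate, relaxed molecules of the two sides, with the left-hand side subtracted.

Taken at M06-2X/def2-TZVP, the reaction energy is -32.1 kcal/mol in the dimethoxymethyl member's case and -23.5 kcal/mol in the 3-fluorophenyl member's, so that the dimethoxymethyl member lies 8.6 kcal/mol lower.

The dimethoxymethyl member has a reaction energy of -29.1 kcal/mol at ωB97M-V/def2-TZVP, the 3-fluorophenyl member one of -21.3 kcal/mol: the dimethoxymethyl member is lower in reaction energy by 7.8 kcal/mol.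

On paper, the 3-fluorophenyl member's reaction forwards and the dimethoxymethyl member's backwards add up to an exchange, whose energy is the 3-fluorophenyl member's reaction energy less the dimethoxymethyl member's.

Between M06-2X/def2-TZVP and ωB97M-V/def2-TZVP the shifts in reaction energy are +3.0 kcal/mol for the dimethoxymethyl member, +2.2 kcal/mol for the 3-fluorophenyl member: the difference goes from +8.6 kcal/mol to +7.8 kcal/mol, a change of 0.8 kcal/mol.

For this class the count runs over 271 pairs, which draw on 249 reactions: one reaction energy shifts by 2.3 kcal/mol and a pair's difference by 0.1 kcal/mol (median sizes); in eight pairs out of ten the difference changes by 0.3 kcal/mol at most; ranking is possible at M06-2X/def2-TZVP for 196 pairs: at ωB97M-V/def2-TZVP the ranking comes out the same in 191, opposite in none, too close to call in 5; this pair is part of that count.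

Given a further pair from this class, take the difference at ωB97M-V/def2-TZVP to be its value at M06-2X/def2-TZVP: within 0.3 kcal/mol of that value eight times out of ten; of the 196 ranked pairs the ranking survives in 191; single reaction energies are shifted at least twice as much, 2.3 kcal/mol against 0.1 kcal/mol in the median; whether either level is right in itself, these counts do not say.

Held against that rule, this pair's difference changes by 0.8 kcal/mol, outside the rule's 0.3 kcal/mol; the dimethoxymethyl member stays the lower member, at M06-2X/def2-TZVP and at ωB97M-V/def2-TZVP.

How often such an estimate holds was counted on some computed cases of the class; for further cases it may hold less often.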